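Start with what the forecaster had in view: the structures, the bonds that change, the level, the medium and the question asked. It saw no number of the calculation. You sit in the same seat for the next few minutes, so read the drawing with care.

Here is the drawing: `CC(=O)c1cc[n:5]cc1.C[C:6](=[O:9])[O:4][OH:2]>>CC(=O)c1cc[n+:5]([O-:2])cc1.C[C:6]([OH:9])=[O:4]`.

As drawn, from left to right, this step is an oxidation of a pyridine at nitrogen to its N-oxide by a peracid.

Partner A is `CC(=O)c1cc[n:5]cc1`, which bears N5, and partner B is `C[C:6](=[O:9])[O:4][OH:2]`, which bears O2, O4, C6, H2 and O9.

What can you read off? In partner A, N5 is the nitrogen of a six-membered ring, and an acetyl group stands on the ring carbon opposite it. In partner B, O2 is the outer oxygen of the oxygen-oxygen link and carries H2, O4 joins O2 to C6, and C6 also bears the carbonyl oxygen O9. Four bonds are drawn as forming or breaking: N5-O2 forms, H2-O9 forms, O2-H2 breaks and O2-O4 breaks. In the drawn acid, O4-C6 rises to a double bond and C6-O9 drops to a single bond.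

What did the forecaster make of this? It reasoned that the acetyl group would pull electron density out of the ring and out of the lone pair on N5. The forecaster concluded that N5 would be a weaker nucleophile and that the barrier would be somewhat higher for it. With that in mind the forecaster guessed a single value for the barrier above the complex. The forecaster thought that the oxygen-oxygen bond would be weak and that the products would be much more stable than the reactants. It inferred that the step should release a lot of energy and should pass its transition state early. H2 was expected to stay essentially on O2 at the transition state. The forecaster reasoned that O2-H2 would be stretched only slightly past a normal hydroxyl length, and it expected H2-O9 to be a short contact.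

Now to the calculation. Fix the convention now: what follows is electronic energy at ωB97M-V/def2-TZVP on geometries from B3LYP-D3(BJ)/def2-SVP in the gas phase, with each barrier counted from the complex of the two partners, wherever nothing else is named.

How high is the pass? From the separated molecules you face a 13.6 kcal/mol barrier above the separated molecules, in electronic energy at B3LYP-D3(BJ)/def2-SVP in the gas phase. From the complex you face a 32.3 kcal/mol barrier above the complex of the two partners, in electronic energy at ωB97M-V/def2-TZVP//B3LYP-D3(BJ)/def2-SVP in the gas phase. The blind forecast of 19.0 kcal/mol for the barrier in electronic energy above the complex of the two partners at ωB97M-V/def2-TZVP//B3LYP-D3(BJ)/def2-SVP in the gas phase came out 13.3 kcal/mol too low.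

What lies beyond the pass? Across the step you have a reaction energy of -27.8 kcal/mol between the minima at the two ends of the path, in electronic energy at ωB97M-V/def2-TZVP//B3LYP-D3(BJ)/def2-SVP in the gas phase.

What does each partner pay to reach its shape at the pass? The electronic distortion energy of partner A at B3LYP-D3(BJ)/def2-SVP in the gas phase, 1.3 kcal/mol, is smaller than that of partner B, 33.0 kcal/mol. Set against that cost stands an electronic interaction energy of -20.8 kcal/mol between the two distorted partners at the transition state at B3LYP-D3(BJ)/def2-SVP in the gas phase. And the frontier orbitals? The gap from the HOMO of partner B to the LUMO of partner A at B3LYP-D3(BJ)/def2-SVP, 5.6 eV, is smaller than the gap from the HOMO of partner A to the LUMO of partner B at B3LYP-D3(BJ)/def2-SVP, 6.8 eV.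

Now the geometry, bond by bond. Take the proton. The optimised structure has O2-H2 at 1.01 Å at the reactant end of the path and O2-H2 at 1.02 Å at the transition state. The forecast of 1.03 Å for O2-H2 came out 0.01 Å too long, which counts as a hit. Across from it, the calculation has H2-O9 at 1.57 Å. The forecast of 1.55 Å for H2-O9 came out 0.02 Å too short, which counts as a hit. Next comes H2-O9 at 1.00 Å at the product end of the path.

What of the heavy atoms? Between nitrogen and oxygen you find N5-O2 at 1.80 Å at the transition state and then N5-O2 at 1.28 Å at the product end of the path. The oxygen-oxygen link shows O2-O4 at 1.43 Å at the reactant end of the path and O2-O4 at 1.89 Å at the transition state.

How many stages are there? The path runs in one stage. The crossing itself comes with a single imaginary frequency of 425i cm-1. Now ask which bonds carry that motion. Of the stretching of the four forming and breaking bonds in the imaginary mode, O2-O4 makes up 47%. Of the stretching of the four forming and breaking bonds in the imaginary mode, N5-O2 makes up 44%. Of the stretching of the four forming and breaking bonds in the imaginary mode, O2-H2 makes up 1%.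

Two quantities remain, and they need a definition. Bond orders are Wiberg bond orders in the IAO basis and charges are IAO charges, at B3LYP-D3(BJ)/def2-SVP.

Which way has charge gone by the top of the pass? Partner A has given up 0.43 e of charge at the transition state, and partner B has taken up 0.43 e of charge at the transition state.

How far has each bond come? O2-O4 has covered 54% of the way to its product bond order at the transition state. N5-O2 has covered 37% of the way to its product bond order. On the two bonds of the proton, H2-O9 has covered 25% of the way to its product bond order, and O2-H2 has covered 4% of the way to its product bond order. The four forming and breaking bonds have made 30% of their change in bond order on average. The blind forecast that the transition state would be early holds: the transition state is early.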